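`COC[C:5](=[O:3])[CH2:9][B:8](C)C`

You have two bonds to settle here: B8-O3 has to be made and B8-C9 has to be broken, in this reaction: `COC[C:5](=[O:3])[CH2:9][B:8](C)C>>COC[C:5]([O:3][B:8](C)C)=[CH2:9]`. The step drawn here, read from left to right, is a 1,3-shift of boron from carbon to oxygen in an alpha-boryl ketone.

Start with the left-hand structure. What do you have there? A ketone whose carbonyl carbon, C5, has three partners: O3 through a double bond, a methoxymethyl group, and the methylene carbon C9. What sits on C9? Two hydrogens, C5 and B8. Now look at the boron. B8 bears two methyl groups and C9, which makes three bonds in all. O3 has C5 as its one partner. You will find no formal charge anywhere on either side of the arrow.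

How far apart are the boron and the oxygen as drawn? Walk the path from B8 to O3 and you pass along B8-C9, C9-C5 and C5-O3, three bonds, and every one of them changes. What happens to the two bonds that stay in place? C9-C5 rises to a double bond, and C5-O3 drops to a single bond. Which groups are spectators? The methoxymethyl group on C5 and the two methyl groups on B8 appear on both sides as they were, and no hydrogen changes its atom.

In the product, the new bonds are the B8-O3 single bond and the double bond between C5 and C9. O3 now bears C5 and B8, and C9 is a terminal methylene carbon.

Barriers from the reactant at its lowest located minimum, in electronic energy, in the gas phase, on geometries optimised at B3LYP-D3(BJ)/def2-SVP. This step's barrier is 10.8 kcal/mol at B3LYP/def2-SVP and 11.1 kcal/mol at B3LYP-D3(BJ)/def2-SVP: it moves by +0.3 kcal/mol. Eight of ten of the 64 steps of its class computed alike show a move between +0.1 kcal/mol and +1.4 kcal/mol, with a median of +0.9 kcal/mol: this step lies inside that span. A next step of this class computed alike: its barrier at B3LYP/def2-SVP plus the class's median, give or take 0.8 kcal/mol, is what to expect at B3LYP-D3(BJ)/def2-SVP: it held in eight of ten or more of these steps. For this step the sum is 11.7 kcal/mol and the barrier at B3LYP-D3(BJ)/def2-SVP 11.1 kcal/mol: 0.6 kcal/mol apart, within the allowance; without the median added the miss is 0.3 kcal/mol; this step is one of the 64 steps counted.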